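`C[C:8]1=[C:10](Cl)[O:5][C:2](=[O:3])[C:1]1=[O:6]`

The reactant is a five-membered ring. C8 carries a methyl group, C10 carries a chlorine atom and the ring oxygen O5, and these two carbons share the ring's double bond. C1 and C2 are bonded to each other, with the carbonyl oxygen O6 on C1 and the carbonyl oxygen O3 on C2. O5 links C10 to C2, and C1 is bonded to C8.

The step as drawn is `C[C:8]1=[C:10](Cl)[O:5][C:2](=[O:3])[C:1]1=[O:6]>>C[C:8]([C:10](Cl)=[O:5])=[C:1]=[O:6].[C-:2]#[O+:3]`.

The step drawn here, read from left to right, is a loss of carbon monoxide from a furan-2,3-dione to an alpha-oxoketene.

Two bonds break, O5-C2 and C2-C1, and C2 leaves with O3 as carbon monoxide. In the chain that remains, C1-C8 rises to a double bond, O5-C10 rises to a double bond, and C8-C10 drops to a single bond.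

The forecaster reasoned that the step must partly rupture two sigma bonds before the new pi systems form. It thought the bond between the two carbonyl carbons intrinsically weak. The forecaster expected the departing carbon monoxide to gain stabilisation as the bonds lengthen. The methyl group and the chlorine should change little. For the overall energy, the forecaster reasoned that two sigma bonds are traded for the triple bond of carbon monoxide and a ketene cumulene. It judged the product reactive and not especially stabilised. The forecaster expected the step to cost energy overall.

What follows is electronic energy at ωB97M-V/def2-TZVP on geometries from B3LYP-D3(BJ)/def2-SVP in the gas phase wherever nothing else is named, with each barrier counted from the reactant at its lowest located minimum.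

The calculation finds a 22.3 kcal/mol barrier in electronic energy above the reactant at its lowest located minimum at ωB97M-V/def2-TZVP//B3LYP-D3(BJ)/def2-SVP in the gas phase.

On the height of the saddle point, the blind forecast of 36.0 kcal/mol for the barrier in electronic energy above the reactant at its lowest located minimum at ωB97M-V/def2-TZVP//B3LYP-D3(BJ)/def2-SVP in the gas phase came out 13.7 kcal/mol too high.

The minimum at the end of the path is a starting point of its own. Counting from there gives a 22.3 kcal/mol barrier in electronic energy above the minimum at the reactant end of the path at ωB97M-V/def2-TZVP//B3LYP-D3(BJ)/def2-SVP in the gas phase.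

The same geometries can then carry other levels of theory. With the saddle point and the minima on both sides kept as optimised at B3LYP-D3(BJ)/def2-SVP, the barrier in electronic energy above the reactant at its lowest located minimum in the gas phase comes to 21.7 kcal/mol at B3LYP-D3(BJ)/def2-SVP, 22.9 kcal/mol at M06-2X/def2-TZVP, 28.0 kcal/mol at PBE0-D3(BJ)/def2-SVP, 25.9 kcal/mol at PBE0-D3(BJ)/def2-TZVP and 22.3 kcal/mol at ωB97M-V/def2-TZVP.

Taken one at a time, set against B3LYP-D3(BJ)/def2-SVP, M06-2X/def2-TZVP//B3LYP-D3(BJ)/def2-SVP raises the barrier, counted from the reactant at its lowest located minimum, by 1.2 kcal/mol, both in electronic energy in the gas phase.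

Next, set against B3LYP-D3(BJ)/def2-SVP, PBE0-D3(BJ)/def2-SVP//B3LYP-D3(BJ)/def2-SVP raises the barrier, counted from the reactant at its lowest located minimum, by 6.3 kcal/mol, both in electronic energy in the gas phase.

Likewise, set against B3LYP-D3(BJ)/def2-SVP, PBE0-D3(BJ)/def2-TZVP//B3LYP-D3(BJ)/def2-SVP raises the barrier, counted from the reactant at its lowest located minimum, by 4.2 kcal/mol, both in electronic energy in the gas phase.

Solvent enters last, through two continuum models for each of two solvents.

Going from the gas phase to a conductor-like polarizable continuum model of toluene at B3LYP-D3(BJ)/def2-SVP, in electronic energy, raises the barrier, counted from the reactant at its lowest located minimum, by 1.2 kcal/mol, and going from the gas phase to the SMD (solvation model based on density) continuum model of toluene at B3LYP-D3(BJ)/def2-SVP, in electronic energy, raises the barrier, counted from the reactant at its lowest located minimum, by 1.8 kcal/mol.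

Going from the gas phase to a conductor-like polarizable continuum model of acetonitrile at B3LYP-D3(BJ)/def2-SVP, in electronic energy, raises the barrier, counted from the reactant at its lowest located minimum, by 2.2 kcal/mol, and going from the gas phase to the SMD (solvation model based on density) continuum model of acetonitrile at B3LYP-D3(BJ)/def2-SVP, in electronic energy, raises the barrier, counted from the reactant at its lowest located minimum, by 2.9 kcal/mol.

The step ends at the ketene and carbon monoxide.

The path has a reaction energy of 4.5 kcal/mol in electronic energy between the minima at the two ends of the path at ωB97M-V/def2-TZVP//B3LYP-D3(BJ)/def2-SVP in the gas phase.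

The geometry's own level gives a reaction energy of 9.2 kcal/mol in electronic energy between the minima at the two ends of the path at B3LYP-D3(BJ)/def2-SVP in the gas phase.

The separated products show a reaction energy of 4.7 kcal/mol in electronic energy between the separate, relaxed molecules of the two sides at ωB97M-V/def2-TZVP//B3LYP-D3(BJ)/def2-SVP in the gas phase.

The blind forecast of 6.0 kcal/mol for the reaction energy in electronic energy between the separate, relaxed molecules of the two sides at ωB97M-V/def2-TZVP//B3LYP-D3(BJ)/def2-SVP in the gas phase came out 1.3 kcal/mol too high, which counts as a hit.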